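The reactant `Oc1ccc([C@H:9]([CH2:5][CH:3]=[CH2:4])[CH:2]=[CH2:6])cc1` carries three groups on the saturated carbon C9: the para-hydroxyphenyl ring, a vinyl group made of C2 and C6, and an allyl chain that begins at C5. Two terminal alkenes are thus linked through C9 and C5.

Which bonds must change to reach `Oc1ccc(/[CH:9]=[CH:2]\[CH2:6][CH2:4][CH:3]=[CH2:5])cc1`? C5-C9 breaks and C4-C6 forms. C9-C2 rises to a double bond next to the ring, and C3-C5 rises to a double bond at the chain end. C2-C6 drops to a single bond, and C4-C3 drops to a single bond. At the saddle point the reacting atoms form a ring of six in a chair shape.

How high should the climb be? The forecaster reasoned that the partial cleavage of the bond at the benzylic carbon governs the barrier. It reasoned that the aryl ring would stabilise the character developing at that carbon, and that the hydroxyl group would add slightly to this. The barrier was therefore expected to lie below that of an unsubstituted parent diene.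

Which side should lie deeper? The forecaster argued that the new alkene would be favoured by its added substituent and by conjugation with the ring. It thought that the cis arrangement would take back part of this gain.

A convention comes before any energy: what follows is electronic energy at ωB97M-V/def2-TZVP on geometries from B3LYP-D3(BJ)/def2-SVP in the gas phase wherever nothing else is named, with each barrier counted from the reactant at its lowest located minimum. With the same geometries throughout, the barrier in electronic energy above the reactant at its lowest located minimum in the gas phase, always with the saddle point and the minima on both sides as optimised at B3LYP-D3(BJ)/def2-SVP, comes to 31.6 kcal/mol at B3LYP-D3(BJ)/def2-SVP, 35.7 kcal/mol at M06-2X/6-31G(d), 39.3 kcal/mol at ωB97X-D/6-311+G(d,p) and 39.2 kcal/mol at ωB97M-V/def2-TZVP. On the height of the saddle point, the blind forecast of 30.5 kcal/mol for the barrier in electronic energy above the reactant at its lowest located minimum at ωB97M-V/def2-TZVP//B3LYP-D3(BJ)/def2-SVP in the gas phase came out 8.7 kcal/mol too low.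

From where is the climb counted? Taken from the other starting point, the calculation gives a barrier of 38.6 kcal/mol in electronic energy above the minimum at the reactant end of the path at ωB97M-V/def2-TZVP//B3LYP-D3(BJ)/def2-SVP in the gas phase.

What does a change of level do against the geometry's own level? In the calculation, going from B3LYP-D3(BJ)/def2-SVP to M06-2X/6-31G(d)//B3LYP-D3(BJ)/def2-SVP, in electronic energy in the gas phase, raises the barrier, counted from the reactant at its lowest located minimum, by 4.1 kcal/mol. Likewise, going from B3LYP-D3(BJ)/def2-SVP to ωB97X-D/6-311+G(d,p)//B3LYP-D3(BJ)/def2-SVP, in electronic energy in the gas phase, raises the barrier, counted from the reactant at its lowest located minimum, by 7.7 kcal/mol.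

There remains the balance between the two sides, computed as a -2.4 kcal/mol reaction energy in electronic energy between the separate, relaxed molecules of the two sides at ωB97M-V/def2-TZVP//B3LYP-D3(BJ)/def2-SVP in the gas phase. The blind forecast of -4.5 kcal/mol for the reaction energy in electronic energy between the separate, relaxed molecules of the two sides at ωB97M-V/def2-TZVP//B3LYP-D3(BJ)/def2-SVP in the gas phase came out 2.1 kcal/mol too low.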